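I start with the drawing: `C[N+:8](=[CH2:1])[N-:3]C(=O)C(F)(F)F.c1coc(C[C:4]#[CH:9])n1>>C[N:8]1[CH2:1][CH:9]=[C:4](Cc2ncco2)[N:3]1C(=O)C(F)(F)F`. I read the left partner atom by atom. C1 is a methylene end, drawn double to N8. N8 carries a methyl group and a formal positive charge. N3 sits next to N8, with a formal negative charge, and it carries a carbonyl group that holds a trifluoromethyl group. Now the right partner. C9 is the terminal alkyne carbon and carries one hydrogen. C4 is the inner alkyne carbon, and a methylene link joins it to an oxazole ring.

As drawn, from left to right, this step is a 1,3-dipolar cycloaddition of an azomethine imine to an alkyne.

Now I read the right side of the drawing and list what changes. C1-C9 forms. N3-C4 forms. C1-N8 drops to a single bond. C9-C4 is drawn triple on the left and double on the right. The formal charges on N3 and N8 are gone on the right. The ring closed in the drawn product has five atoms. I check what stays. N8 keeps its methyl group. N3 keeps its carbonyl group, and that carbonyl keeps its trifluoromethyl group. C9 keeps its hydrogen. C4 keeps its methylene link to the oxazole ring. That settles the inventory.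

Now I need numbers, so I fix their terms. Energies are given in electronic energy at B3LYP-D3(BJ)/def2-SVP in the gas phase and a barrier is counted from the complex of the two partners, unless something else is named. Bond orders are Wiberg bond orders in the IAO basis and charges are IAO charges.

I go to the path and look at C1-C9 and N3-C4. The point at 3% of the stretch of the path in which the bonds change has an electronic energy at B3LYP-D3(BJ)/def2-SVP in the gas phase of 3.9 kcal/mol above the complex of the two partners, with 2.63 Å for C1-C9 (bond order 0.08), 2.60 Å for N3-C4 (0.06).

Where does the transition state lie? The transition state lies at 29% of the stretch of the path in which the bonds change.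

How high is that point? The calculation puts it at a barrier of 7.9 kcal/mol in electronic energy above the complex of the two partners at B3LYP-D3(BJ)/def2-SVP in the gas phase. Beside it stands a barrier of 10.2 kcal/mol in electronic energy above the complex of the two partners at ωB97M-V/def2-TZVP//B3LYP-D3(BJ)/def2-SVP in the gas phase.

Is this transition state early or late? Early or late is judged here by the bond orders: on average the two forming bonds have come 23% of their way at the transition state (early under 40%, late over 60%), which makes it early; the place on the way, in per cent of the stretch, is a second measure.

I note the shape and move on. The path runs in one stage.

Past the transition state, I return to the same two contacts, C1-C9 and N3-C4. The point at 74% of the stretch of the path in which the bonds change has an electronic energy at B3LYP-D3(BJ)/def2-SVP in the gas phase of 25.8 kcal/mol below the complex of the two partners, with 1.64 Å for C1-C9 (bond order 0.91), 1.87 Å for N3-C4 (0.70).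

The path goes on beyond the point at 74% of that stretch: the energy there is still 36.9 kcal/mol above the minimum at the product end of the path. For the whole step the calculation gives a reaction energy of -62.7 kcal/mol in electronic energy between the minima at the two ends of the path at B3LYP-D3(BJ)/def2-SVP in the gas phase.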